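`COC(=O)[C:5]1=[C:3](C2CCC2)[N:8](C)[C:2](=[O:7])[C:4]1=[O:9]`

A methyl group on N8, a cyclobutyl group on C3 and a methyl ester group on C5 stand at or beside the reacting atoms of the step drawn as `COC(=O)[C:5]1=[C:3](C2CCC2)[N:8](C)[C:2](=[O:7])[C:4]1=[O:9]>>COC(=O)[C:5](/[C:3](C1CCC1)=[N:8]/C)=[C:4]=[O:9].[C-:2]#[O+:7]`.

As drawn, from left to right, this step is a loss of carbon monoxide from a pyrrole-2,3-dione to an imidoylketene.

The reactant `COC(=O)[C:5]1=[C:3](C2CCC2)[N:8](C)[C:2](=[O:7])[C:4]1=[O:9]` contains a five-membered ring made up of N8, C2, C4, C5 and C3. C2 and C4 are adjacent carbonyl carbons, bearing O7 and O9 respectively, and C2 is also the amide carbonyl carbon through its bond to N8. C5 and C3 are joined by the ring's carbon-carbon double bond, and C3 is bonded to N8. Two bonds break, N8-C2 and C2-C4, and these are the two ring bonds at C2. No pair of atoms that is unbonded in the reactant is bonded in either product. C2 departs with O7 as carbon monoxide `[C-:2]#[O+:7]`, in which the two atoms are drawn with a triple bond, a formal negative charge on C2 and a formal positive charge on O7. The other product is the open-chain `C/[N:8]=[C:3](/[C:5](=[C:4]=[O:9])C(=O)OC)C1CCC1`. In it, N8-C3 rises to a double bond, which makes C3 the imine carbon, and C5-C3 drops to a single bond. C4-C5 rises to a double bond, and C4 is the central carbon of the ketene, doubly bonded to both C5 and O9.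

No structure was relaxed in a solvent model: each such model acts on the gas-phase geometries as they are; as its zero a barrier has the reactant at its lowest located minimum; every barrier here is an electronic energy at B3LYP-D3(BJ)/def2-SVP. In the gas phase this step's barrier is 47.5 kcal/mol; in a conductor-like polarizable continuum model of acetonitrile it is 53.3 kcal/mol; that makes a shift of +5.8 kcal/mol. Across the 245 steps counted in this class, the median shift of the barrier is +5.1 kcal/mol; eight of ten lie between +4.0 kcal/mol and +6.0 kcal/mol; this step is one of the counted; it lies within that span. With a further step of the class in view, add 5.1 kcal/mol to its barrier in the gas phase to estimate the one in the conductor-like model of acetonitrile, in most cases within 1.1 kcal/mol, the span's greatest distance from the median; that margin is on the change of medium alone. This step's barrier by the rule is 47.5 kcal/mol plus 5.1 kcal/mol, which is 52.6 kcal/mol; computed in the conductor-like model of acetonitrile, the barrier is 53.3 kcal/mol, and that leaves 0.7 kcal/mol, inside the margin; without the 5.1 kcal/mol of the rule the gap is 5.8 kcal/mol.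

How often such an estimate holds was counted on some computed cases of the class; for further cases it may hold less often.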